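In `C=C[C:6]#[N+:1][O-:7].C[CH:2]=[S:9]>>C=C[C:6]1=[N:1][O:7][C@@H:2](C)[S:9]1`, the new bond C6-S9 forms between the carbon end of the chain of C6, N1 and O7 and the sulfur atom of the other molecule, and the new bond O7-C2 forms between the oxygen end of that chain and the carbon atom of the other molecule. The molecule that holds the chain is a nitrile oxide: C6 is triply bonded to N1, N1 carries a positive formal charge, O7 carries a negative one, and a vinyl group stands on C6. Its partner is thioacetaldehyde, a thioaldehyde in which C2 is doubly bonded to S9 and bears a methyl group and a hydrogen. No bond is drawn as broken outright: C6-N1 drops to a double bond, and S9-C2 drops to a single bond. The product holds a new ring of five atoms. In it, C2 is a stereocentre bound to both O7 and S9, and N1 and O7 carry no formal charge. A card (the numbers of one class's reactions, counted together) of this reaction's class rests on 34 reactions that we have computed ourselves; each is, as drawn, a 1,3-dipolar cycloaddition of a nitrile oxide to a thiocarbonyl group; all of them pair a nitrile oxide with thioformaldehyde, a thioaldehyde whose thioformyl group stands on a saturated carbon or an aromatic ring, or a thioketone; their size: 5 to 10 non-hydrogen atoms in all. Energies are electronic energies at ωB97M-V/def2-TZVP//B3LYP-D3(BJ)/def2-SVP in the gas phase; a barrier counts from the separated molecules. On the card the middle eight tenths of the barriers run from 0.9 kcal/mol to 5.2 kcal/mol, around a median of 2.5 kcal/mol. Tried on its own members, each left out in turn, the median of the others misses the calculated barrier by 1.2 kcal/mol on the mean; 79% of these estimates lie within two kcal/mol. This reaction's own estimate, made without it, is 2.6 kcal/mol. The calculation on this reaction itself puts the barrier at 2.5 kcal/mol. That lies inside the span of the card's middle eight tenths. Estimate and calculation lie 0.1 kcal/mol apart, the estimate too high; on the mean the card errs by 1.2 kcal/mol, so this miss is the smaller. At the saddle point, C6-S9: between 2.45 Å and 2.55 Å in eight of ten of the card's reactions, 2.49 Å by the card's estimate, 2.48 Å in the calculation; O7-C2: between 2.28 Å and 2.46 Å in eight of ten of the card's reactions, 2.36 Å by the card's estimate, 2.30 Å in the calculation.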